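Student: How high is the barrier of this step, and how much does that number depend on the level of theory?

Tutor: Begin with the ring of atoms in which the bonds change, and read it from the reaction as drawn: `CC[CH:5]=[N+:9]=[N-:3].CC(C)[C:2]#[CH:4]>>CC[C@H:5]1[N:9]=[N:3][CH:4]=[C:2]1C(C)C`. Follow the labels. C5, N9 and N3 make a chain in the left-hand molecule, and C5 carries an ethyl group. C2 and C4 are the two carbons of the triple bond in the right-hand molecule; C2 carries an isopropyl group and C4 a hydrogen. C5-C2 forms and N3-C4 forms, so the chain and the carbon pair close up. C5-N9 drops to a single bond. C2-C4 is triple on the left of the arrow and double on the right. At the saddle point the five reacting atoms C5, N9, N3, C4 and C2 form the ring. As drawn, from left to right, this step is a 1,3-dipolar cycloaddition of a diazo compound to an alkyne.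

The saddle point and the minima on both sides were optimised at B3LYP-D3(BJ)/def2-SVP, and every other level is a single point on those geometries. How high does the saddle point stand at the level of the geometry? What do the other levels give on those same geometries? And how far does each barrier lie from the one we start with?

The level is B3LYP-D3(BJ)/def2-SVP in the gas phase and the energies are given in electronic energy, unless something else is named; a barrier is counted from the separated molecules. The climb to the saddle point comes out as a barrier of 12.3 kcal/mol at B3LYP-D3(BJ)/def2-SVP in the gas phase, in electronic energy, above the separated molecules. Another basis set comes next, and on those geometries it yields a barrier of 14.8 kcal/mol at B3LYP-D3(BJ)/def2-TZVP//B3LYP-D3(BJ)/def2-SVP in the gas phase, in electronic energy, above the separated molecules. Now take another functional on the original basis set: the calculation has a barrier of 11.8 kcal/mol at PBE0-D3(BJ)/def2-SVP//B3LYP-D3(BJ)/def2-SVP in the gas phase, in electronic energy, above the separated molecules. The remaining level has a functional and a basis set of its own, and on the same geometries it yields a barrier of 16.0 kcal/mol at ωB97X-D/6-311+G(d,p)//B3LYP-D3(BJ)/def2-SVP in the gas phase, in electronic energy, above the separated molecules.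

The product side has its own set of numbers, taken in the same order. The starting entry is a reaction energy of -56.9 kcal/mol at B3LYP-D3(BJ)/def2-SVP in the gas phase, in electronic energy, between the separate, relaxed molecules of the two sides. The second basis set brings a reaction energy of -51.3 kcal/mol at B3LYP-D3(BJ)/def2-TZVP//B3LYP-D3(BJ)/def2-SVP in the gas phase, in electronic energy, between the separate, relaxed molecules of the two sides. The second functional brings a reaction energy of -65.6 kcal/mol at PBE0-D3(BJ)/def2-SVP//B3LYP-D3(BJ)/def2-SVP in the gas phase, in electronic energy, between the separate, relaxed molecules of the two sides. The remaining level brings a reaction energy of -60.3 kcal/mol at ωB97X-D/6-311+G(d,p)//B3LYP-D3(BJ)/def2-SVP in the gas phase, in electronic energy, between the separate, relaxed molecules of the two sides.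

Now back to your question about the barrier, one level at a time. For the second basis set, going from B3LYP-D3(BJ)/def2-SVP to B3LYP-D3(BJ)/def2-TZVP//B3LYP-D3(BJ)/def2-SVP, in electronic energy in the gas phase, raises the barrier, counted from the separated molecules, by 2.5 kcal/mol. For the second functional, going from B3LYP-D3(BJ)/def2-SVP to PBE0-D3(BJ)/def2-SVP//B3LYP-D3(BJ)/def2-SVP, in electronic energy in the gas phase, moves the barrier, counted from the separated molecules, by 0.5 kcal/mol, which counts as about the same. For the remaining level, going from B3LYP-D3(BJ)/def2-SVP to ωB97X-D/6-311+G(d,p)//B3LYP-D3(BJ)/def2-SVP, in electronic energy in the gas phase, raises the barrier, counted from the separated molecules, by 3.7 kcal/mol.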